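`CC(C)(C)[CH:7]=[C:9]=O.O=[C:6]=[CH:3]Cl`

The bonds to make are C7-C6 and C9-C3, in this reaction: `CC(C)(C)[CH:7]=[C:9]=O.O=[C:6]=[CH:3]Cl>>CC(C)(C)[C@H:7]1[C:9](=O)[C@H:3](Cl)[C:6]1=O`. The step drawn here, read from left to right, is a [2+2] cycloaddition of two ketenes to a cyclobutane-1,3-dione. The left-hand molecule is tert-butylketene, `CC(C)(C)[CH:7]=[C:9]=O`. Its C7 carries the tert-butyl group and one hydrogen and is double-bonded to C9, the central carbon of this ketene, and C9 in turn holds a double bond to oxygen. The right-hand molecule is chloroketene, `O=[C:6]=[CH:3]Cl`. Here C3 carries the chlorine and one hydrogen and is double-bonded to C6, the central carbon of this ketene, and C6 also holds a double bond to oxygen. Each ketene has a substituted end, C7 in one and C3 in the other, and a central carbon, C9 in one and C6 in the other. The pairing as drawn is crosswise: C7, the substituted end of tert-butylketene, bonds to C6, the central carbon of chloroketene, and C3, the substituted end of chloroketene, bonds to C9. In the same step C7-C9 drops to a single bond and C3-C6 drops to a single bond. Two bonds form and none breaks outright. The product, `CC(C)(C)[C@H:7]1[C:9](=O)[C@H:3](Cl)[C:6]1=O`, has a new four-membered ring of carbon atoms, with the ketone carbons C9 and C6 opposite each other in it. C7 now bears the tert-butyl group and one hydrogen, C3 the chlorine and one hydrogen, and both are drawn as stereocentres. Electronic energies in the gas phase, barriers from the separated molecules; both levels on geometries from B3LYP-D3(BJ)/def2-SVP. From B3LYP/def2-SVP to B3LYP-D3(BJ)/def2-SVP this step's barrier goes from 13.3 kcal/mol to 6.1 kcal/mol: by -7.2 kcal/mol. Its class, 99 steps computed alike, has a median of -6.1 kcal/mol for that change, with eight of ten from -8.0 kcal/mol to -4.8 kcal/mol: this step lies inside that span. What to allow for on a next step of this class computed alike: 1.9 kcal/mol around the barrier at B3LYP/def2-SVP with the class's median added, as in eight of ten or more of these steps. Held against this step: the sum, 7.2 kcal/mol, lies 1.1 kcal/mol from the barrier at B3LYP-D3(BJ)/def2-SVP, 6.1 kcal/mol: inside the allowance.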